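The question is which bonds change in the step `C=[CH:9][CH:8]=O.N[NH2:4]>>C=[CH2:9].N[NH:4][CH:8]=O`, and how high its barrier is. In acrolein, `C=[CH:9][CH:8]=O`, the aldehyde carbon C8 bears the carbonyl oxygen and one hydrogen, and a single bond joins it to C9, the inner carbon of the vinyl group. C9 bears one hydrogen and is doubly bonded to the methylene end of that group. In hydrazine, `N[NH2:4]`, the nitrogen N4 bears an amino group and two hydrogens, and H4 is one of these. Neither molecule carries a formal charge as drawn. A carbon-hydrogen bond forms, a carbon-nitrogen bond forms, a carbon-carbon bond breaks and a hydrogen-nitrogen bond breaks: this step and the other members of its class, steps that start from two molecules, taken from a public data set and computed anew, share this pattern of bonds. In the steps of one class the same bonds change and the same ones share an atom; the members have at most 10 non-hydrogen atoms.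

The reacting atoms are four: C8 and C9 come from acrolein, N4 and H4 from hydrazine. The link between the aldehyde carbon and the vinyl group is the bond that goes: C8-C9 breaks. On the carbonyl side, N4-C8 forms, between the hydrazine nitrogen and the aldehyde carbon. On the vinyl side, H4-C9 forms, and in the same step N4-H4 breaks. At the saddle point the reacting atoms form a ring of four atoms, with N4, H4, C9 and C8 in turn around it. The products are ethene, `C=[CH2:9]`, in which C9 bears the former H4 where the aldehyde carbon stood, and `N[NH:4][CH:8]=O`, in which N4 bears a formyl group, the amino group and one hydrogen.

In this class two molecules meet at the saddle point; its barriers here are measured from the separated molecules, at B3LYP-D3(BJ)/def2-SVP, on that level's own geometries and harmonic frequencies, each gas ideal at 1 atm, 298.15 K. A Gibbs free energy of activation adds to the electronic barrier the changes in zero-point energy, thermal enthalpy and, times minus the temperature, entropy. This step's barrier goes from 51.4 kcal/mol in electronic energy to 60.7 kcal/mol in free energy: by +9.3 kcal/mol. Two molecules become one unit at the saddle point, so free motion turns into vibration: the entropy term alone comes to +11.6 kcal/mol. Over 88 counted steps of the class: a median correction of +9.7 kcal/mol, +8.3 kcal/mol to +11.2 kcal/mol for four in five; this step's correction lies inside that range. Adding 9.7 kcal/mol to the electronic barrier of each of these steps gave the one in free energy to within 1.5 kcal/mol in at least four cases in five: the margin to keep. The rule's answer for this step is 61.1 kcal/mol, the calculated barrier 60.7 kcal/mol; they part by 0.4 kcal/mol: inside the margin. With the geometries unchanged, a better level, ωB97M-V/def2-TZVP, gives this step an electronic barrier of 59.1 kcal/mol.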